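Start with what the drawing commits to: `COC(=O)[C:8](C)=[N+:2]=[N-:3].CC[C:4](C)=[S:9]>>CC[C@@:4]1(C)[N:3]=[N:2][C@:8](C)(C(=O)OC)[S:9]1`. C8, the carbon of the diazo group, carries a methyl group and an ester group, and through N2 it is linked to the terminal nitrogen N3. C4, the carbon of the thiocarbonyl group, carries a methyl group and an ethyl group, and it is double-bonded to S9.

As drawn, from left to right, this step is a 1,3-dipolar cycloaddition of a diazo compound to a thiocarbonyl group.

C8-S9 and N3-C4 are the two new bonds, and they close a ring of five atoms: C8, N2, N3, C4 and S9. In the product, C8-N2 drops to a single bond, and S9-C4 drops to a single bond as well.

That much can be read off the drawing, and it carries no energy. What has to be known next? How high does the saddle point between the two ends stand? From which starting point is that height taken? How much of it depends on the method? And where does the step lead?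

Any answer needs a convention: the level is ωB97M-V/def2-TZVP//B3LYP-D3(BJ)/def2-SVP in the gas phase, the energies are given in electronic energy and a barrier is counted from the separated molecules, unless something else is named. On that footing, the calculation arrives at a barrier that comes to 6.5 kcal/mol above the separated molecules, in electronic energy at ωB97M-V/def2-TZVP//B3LYP-D3(BJ)/def2-SVP in the gas phase.

A sceptic asks at once what that zero stands for. Two isolated molecules are one possible reference. The minimum at the reactant end of the path is another: the two molecules held in a complex. Taking that complex as the zero, the same saddle point carries a barrier that comes to 12.0 kcal/mol above the complex of the two partners, in electronic energy at ωB97M-V/def2-TZVP//B3LYP-D3(BJ)/def2-SVP in the gas phase. How far apart do the two zeros lie? Counted from the complex of the two partners the barrier in electronic energy at B3LYP-D3(BJ)/def2-SVP in the gas phase is 8.2 kcal/mol higher than counted from the separated molecules. Keep basis-set superposition in mind: with a double-zeta basis, partners that sit close use each other's basis functions, so the complex and the saddle point both come out a few kcal/mol too low relative to the separated molecules.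

Now for the method, a separate question. What does a change of functional and basis set do to this one saddle point? Keeping the structures of the saddle point and of the minima on both sides as B3LYP-D3(BJ)/def2-SVP gave them, the barrier in electronic energy above the separated molecules in the gas phase is 2.3 kcal/mol at B3LYP-D3(BJ)/def2-SVP, 2.9 kcal/mol at B3LYP-D3(BJ)/6-31G(d), 4.9 kcal/mol at M06-2X/6-31G(d), 8.5 kcal/mol at ωB97X-D/6-311+G(d,p) and 6.5 kcal/mol at ωB97M-V/def2-TZVP. Each entry can then be held against the level that supplied the geometries, one at a time. To begin, set against B3LYP-D3(BJ)/def2-SVP, B3LYP-D3(BJ)/6-31G(d)//B3LYP-D3(BJ)/def2-SVP moves the barrier, counted from the separated molecules, by 0.6 kcal/mol: the two values count as about the same; both barriers are in electronic energy in the gas phase. Next, set against B3LYP-D3(BJ)/def2-SVP, M06-2X/6-31G(d)//B3LYP-D3(BJ)/def2-SVP raises the barrier, counted from the separated molecules, by 2.6 kcal/mol; both barriers are in electronic energy in the gas phase. And for the third comparison, set against B3LYP-D3(BJ)/def2-SVP, ωB97X-D/6-311+G(d,p)//B3LYP-D3(BJ)/def2-SVP raises the barrier, counted from the separated molecules, by 6.2 kcal/mol; both barriers are in electronic energy in the gas phase.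

One doubt remains about the barrier: every number so far belongs to molecules with nothing around them. What does a surrounding continuum do? For one solvent, the barrier, counted from the separated molecules, rises by 1.7 kcal/mol on the way from the gas phase into a conductor-like polarizable continuum model of acetonitrile, at B3LYP-D3(BJ)/def2-SVP, in electronic energy. With the second model of that solvent, the barrier, counted from the separated molecules, rises by 1.2 kcal/mol on the way from the gas phase into the SMD (solvation model based on density) continuum model of acetonitrile, at B3LYP-D3(BJ)/def2-SVP, in electronic energy. For the other solvent, the barrier, counted from the separated molecules, moves by 0.9 kcal/mol on the way from the gas phase into a conductor-like polarizable continuum model of toluene, at B3LYP-D3(BJ)/def2-SVP, in electronic energy: the two values count as about the same. With its second model, the barrier, counted from the separated molecules, moves by 0.9 kcal/mol on the way from the gas phase into the SMD (solvation model based on density) continuum model of toluene, at B3LYP-D3(BJ)/def2-SVP, in electronic energy: the two values count as about the same.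

What remains is the far end of the path, the ring itself. The step has a reaction energy of -17.1 kcal/mol between the minima at the two ends of the path, in electronic energy at B3LYP-D3(BJ)/def2-SVP in the gas phase. It also has a reaction energy of -25.4 kcal/mol between the minima at the two ends of the path, in electronic energy at ωB97M-V/def2-TZVP//B3LYP-D3(BJ)/def2-SVP in the gas phase.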